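To reach the products of `CC(C)[C@@:4](C)([CH3:9])[N+:1](C)(C)[O-:8]>>CC(C)[C:4](C)=[CH2:9].C[N:1](C)[OH:8]`, H9-O8 forms, H9-C9 breaks and C4-N1 breaks. The step drawn here, read from left to right, is a Cope elimination. The reactant is an amine oxide, neutral overall, with formal charges on two neighbouring atoms: N1 is positive and O8 is negative. Besides O8, N1 carries two methyl groups, and its fourth bond runs to C4. C4 holds no hydrogen: it bears an isopropyl group, a methyl group and C9. C9 is a second methyl group on C4, and H9 is one of its three hydrogens. O8 carries no hydrogen in the reactant and is bonded to N1 alone. Two molecules stand on the product side. One is an alkene of six carbons, in which C9-C4 rises to a double bond and C9 is a methylene end. The other is a neutral hydroxylamine, in which N1 bears the two methyl groups and O8, and neither N1 nor O8 has a formal charge. H9 passes from C9 to O8, and its new partner is the oxygen of that hydroxylamine. The energies are electronic, in the gas phase; each reaction energy is taken between the separate, relaxed molecules of the two sides; only the level of the energy changes: the geometries are those of B3LYP-D3(BJ)/def2-SVP. The reaction energy of this step is 0.6 kcal/mol at M06-2X/def2-TZVP, 0.0 kcal/mol at ωB97M-V/def2-TZVP, a shift of -0.6 kcal/mol. In this class, with 61 steps counted, shifts run from -0.8 kcal/mol to 0.0 kcal/mol in eight cases of ten, with a median of -0.4 kcal/mol; among those counted, this step lies inside that span. On a further step of the class, take 0.4 kcal/mol off its reaction energy at M06-2X/def2-TZVP to estimate the one at ωB97M-V/def2-TZVP; the margin is 0.4 kcal/mol, as far as that span reaches from the median; such a margin covers the move from one level to the other and says nothing of the error left at the second. This step by the rule: 0.6 kcal/mol less 0.4 kcal/mol comes to 0.2 kcal/mol, against 0.0 kcal/mol at ωB97M-V/def2-TZVP; the difference, 0.2 kcal/mol, is inside the margin.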